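`C[NH:3][NH:5][CH:9](N)[CH:8](N)N`

With C8-H3 to be made and C9-C8 and N3-H3 to be broken in `C[NH:3][NH:5][CH:9](N)[CH:8](N)N>>C/[N:3]=[NH+:5]/[CH-:9]N.N[CH2:8]N`, what barrier does this step have, and how is that barrier corrected? What changes in this step is this: a carbon-hydrogen bond forms, a carbon-carbon bond breaks, a hydrogen-nitrogen bond breaks and a nitrogen-nitrogen single bond becomes a double bond; the class of this step holds steps that start from one molecule, taken from a public data set and computed anew, that share one pattern of such changes with it. Membership goes by the changing bonds and by which of them share an atom, not by what else the molecule bears; the largest member has 10 non-hydrogen atoms. The reactant is one open chain with no ring and no formal charge, in which N3, N5, C9 and C8 stand in a row. N3 bears a methyl group and H3, N5 bears one hydrogen, C9 bears one amino group and one hydrogen, and C8 bears two amino groups and one hydrogen. H3 starts on N3 and ends on C8, three bonds along that row. In the same step C9-C8 breaks, which splits the chain into two molecules. The molecule with C8 is neutral, and its one carbon bears the two amino groups, its original hydrogen and the former H3. The other molecule is new in its nitrogen-nitrogen double bond: N3 now bears the methyl group and that double bond, N5 bears its hydrogen, a positive formal charge and C9, and C9 bears a negative formal charge, its amino group and one hydrogen. Measured from the minimum at the reactant end of the path, the two barriers share one level, B3LYP-D3(BJ)/def2-SVP in the gas phase, which also gave geometries and harmonic frequencies; in this class one molecule passes through the saddle point. A barrier with zero-point energy is the electronic barrier plus the change in the energy that vibrations retain at absolute zero. A correction of -4.7 kcal/mol leads from this step's barrier of 55.6 kcal/mol in electronic energy to 50.9 kcal/mol with zero-point energy. Counted over 51 of the class's steps, the correction has a median of -5.3 kcal/mol; the middle four fifths reach from -6.0 kcal/mol to -4.7 kcal/mol; the step told here lies at the upper end of that range. On a further step of the class take 5.3 kcal/mol off the electronic barrier and keep a margin of 0.7 kcal/mol: that held in at least four of five counted steps. Tried on this step: 55.6 kcal/mol with 5.3 kcal/mol taken off comes to 50.3 kcal/mol; the calculation gives 50.9 kcal/mol: 0.6 kcal/mol off, inside the margin. On the same geometries the more reliable ωB97M-V/def2-TZVP gives this step an electronic barrier of 64.6 kcal/mol.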